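`CO[C:4]1=[CH:6][CH:2]=[CH:3][CH2:8][S:7]1>>CO[C:4](/[CH:6]=[CH:2]\[CH:3]=[CH2:8])=[S:7]`

`COC(=O)[C:4]1=[CH:6][CH:2]=[CH:3][CH2:8][S:7]1>>COC(=O)[C:4](/[CH:6]=[CH:2]\[CH:3]=[CH2:8])=[S:7]`

One class holds both reactions shown: taken from left to right as drawn, either one is a six-electron ring opening of a 2H-thiopyran, in which the bond from sulfur to the saturated ring carbon breaks, to an open-chain thiocarbonyl compound with a cis middle double bond.

The single change between the two structures is the group on C4: a methoxy group in the methoxy member, a methoxycarbonyl group in the methoxycarbonyl member. The left-hand side of each reaction is a six-membered ring that holds one sulfur atom. Its atoms run in the order S7, C4, C6, C2, C3, C8, and C8 is the saturated methylene carbon that closes the ring onto S7. The right-hand side of each reaction is an open chain, with C4 as the thiocarbonyl carbon at one end and C8 as a methylene carbon at the other. The bond changes are the same in both members. S7-C8 breaks. S7-C4 rises to a double bond, C2-C6 rises to a double bond and C8-C3 rises to a double bond. C6-C4 drops to a single bond and C3-C2 drops to a single bond. On the left-hand side the changed group sits on C4, an atom whose bonds change, and C4 is the ring neighbour of S7, one end of the bond that breaks. On the right-hand side the group sits on the thiocarbonyl carbon C4, directly beside S7.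

Reactants and products keep the structures optimised at B3LYP-D3(BJ)/def2-SVP, where their harmonic frequencies are computed as well; both reaction energies are defined alike: the difference between the reactant and the product, each at its lowest located minimum, with the left-hand side subtracted; the level B3LYP-D3(BJ)/def2-SVP and the gas phase are common to the four reaction energies; a difference of 1.0 kcal/mol or less is too close to call; above that, the lower reaction energy is the more negative or less positive one; each free energy is that of ideal gases at 1 atm and 298.15 K.

In electronic energy the reaction energy of the methoxy member is 0.5 kcal/mol and that of the methoxycarbonyl member 19.2 kcal/mol: a difference of 18.7 kcal/mol, and the methoxy member lies lower.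

Taken in free energy, the reaction energy is -1.5 kcal/mol in the methoxy member's case and 16.5 kcal/mol in the methoxycarbonyl member's: the methoxy member is lower in reaction energy by 18.0 kcal/mol.

The difference, the methoxycarbonyl member's reaction energy less the methoxy member's, is itself a reaction energy: that of a formal exchange, the methoxycarbonyl member's reaction run forwards and the methoxy member's run backwards.

From electronic energy to free energy, -2.0 kcal/mol is the shift of the methoxy member's reaction energy and -2.7 kcal/mol that of the methoxycarbonyl member's; the difference was +18.7 kcal/mol and becomes +18.0 kcal/mol: a change of 0.7 kcal/mol.

In this class, where 222 pairs of 205 reactions are counted, a reaction energy shifts by 2.8 kcal/mol in the median, a difference by 0.3 kcal/mol (sizes only); eight in ten differences change by 0.6 kcal/mol at most; a lower member is named in electronic energy in 181 pairs; in free energy that member stays lower in 171, gives way in none, and the call is too close in 10; that count includes this pair.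

If a further pair from the class is to be judged, carry the difference in electronic energy over unchanged; eight times out of ten the difference in free energy lies within 0.6 kcal/mol of that; in 171 of the 181 ranked pairs the lower member stays the same; the 0.3 kcal/mol of a difference compares with 2.8 kcal/mol for a reaction energy on its own: at least double; what is measured is the change of the kind of energy, not the error of the harmonic treatment.

The rule, applied to this pair, misses by 0.7 kcal/mol, outside the 0.6 kcal/mol allowed; the ranking is the same both times: the methoxy member lies lower in electronic energy and in free energy.

How often such an estimate holds was counted on some computed cases of the class; for further cases it may hold less often.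

On the same geometries the more reliable ωB97M-V/def2-TZVP gives electronic reaction energies of +6.3 kcal/mol for the methoxy member and +25.3 kcal/mol for the methoxycarbonyl member. In free energy that makes +4.3 kcal/mol for the methoxy member, which is uphill, not downhill.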